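What could the forecaster see, and what was hidden? It could see the two drawn structures, `[H]/[N:2]=[CH:4]/[CH:6](NC)[OH:8]` and `CN[C:6](=[O:8])[CH2:4][NH2:2]`, the list of bonds that change, and the method to be used. It saw no energy, no distance and no bond order.

The drawn structures already say a good deal. C6 carries a hydroxyl group, a methylamino group and H6, and it is joined to C4, the carbon of an imine whose nitrogen is N2. In the product the former H6 sits on C4 and the former H8 sits on N2. Two bonds to hydrogen break, C6-H6 and O8-H8, and two form, C4-H6 and N2-H8. C6-O8 rises to a double bond and C4-N2 drops to a single bond. What remains open is how high the climb is and where each hydrogen stands at the top.

The forecaster reasoned that H6 would cross between neighbouring carbons through a tight arrangement of three centres. It thought that the proton H8 would travel around a small ring with poorly aligned bonds to hydrogen. Both features should push the barrier up, and the forecaster expected the proton transfer and the emerging amide to bring it somewhat below the cost of an unassisted shift. For the geometry, the forecaster pictured H6 as the slower mover and expected it to be roughly midway between its two carbons. The hydroxyl proton should move more easily, and the forecaster thought that it would be only partly detached from O8. The forecaster judged that the energy released and the advanced hydride would balance, and that the transition state would be central.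

Is the stationary point a proper saddle point at all? The optimised structure has a single imaginary frequency of 449i cm-1, and its reacting atoms form a ring of six atoms.

Where is H6 at that point? On the side it leaves, the calculation finds a C6-H6 distance of 1.24 Å at the transition state, and on the side it approaches a C4-H6 distance of 1.79 Å. The forecast of 1.40 Å for C4-H6 came out 0.39 Å too short.

Where is H8? The same structure shows an O8-H8 distance of 1.79 Å and an N2-H8 distance of 1.06 Å. As to the oxygen side of that transfer, the forecast of 1.20 Å for O8-H8 came out 0.59 Å too short.

Distances are one gauge; what do the bonds themselves say? A convention is needed here: bond orders are Wiberg bond orders in the IAO basis and charges are IAO charges, at B3LYP-D3(BJ)/def2-SVP. For the proton, O8-H8 stands at 88% of its change in bond order at the transition state, and N2-H8 stands at 84% of its change in bond order. For the other hydrogen, C6-H6 stands at 30% of its change in bond order, and C4-H6 stands at 19% of its change in bond order. Which pair moves earlier on the way? In the computed path, along the path O8-H8 changes before C4-H6, and along the path N2-H8 changes before C6-H6.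

What does the average over these bonds come to? Computed over all of them, the four forming and breaking bonds have made 55% of their change in bond order on average at the transition state. On the position of the saddle point, the blind forecast that the transition state would be central holds: the transition state is central.

How high, finally, is the climb? The convention for energies has to be fixed: unless something else is named, an energy here is an electronic energy at ωB97M-V/def2-TZVP on geometries from B3LYP-D3(BJ)/def2-SVP in the gas phase, and a barrier is counted from the minimum at the reactant end of the path. With that settled, the step has a 34.7 kcal/mol barrier in electronic energy above the minimum at the reactant end of the path at ωB97M-V/def2-TZVP//B3LYP-D3(BJ)/def2-SVP in the gas phase. The blind forecast of 40.0 kcal/mol for the barrier in electronic energy above the minimum at the reactant end of the path at ωB97M-V/def2-TZVP//B3LYP-D3(BJ)/def2-SVP in the gas phase came out 5.3 kcal/mol too high.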